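`[H]/N=[CH:8]\[C@@H:2](C)[C@@H:9](N)[NH:6]C`

Look first at what hangs on the reacting atoms. C8 is an imine carbon, double-bonded to a nitrogen with a hydrogen on it, and joined to C2. C2 carries a methyl group and is joined to C9. C9 bears a free amino group and the methylamino nitrogen N6. You have the whole reaction here: `[H]/N=[CH:8]\[C@@H:2](C)[C@@H:9](N)[NH:6]C>>C/[CH:2]=[CH:9]\N.[H]/N=[CH:8]\[NH:6]C`. What can you read off it? N6-C8 forms, C2-C8 breaks and C9-N6 breaks, while C9-C2 rises to a double bond. One molecule goes in and two come out, and at the transition state the reacting atoms form a ring of four atoms.

What could a forecaster make of this before any calculation? The forecaster reasoned that a four-atom ring was poorly set up for smooth orbital overlap, and that the free amino group on C9 would offset this only in part. It argued that N6 was a decent nucleophile and C8 a decent electrophile, so the forming bond should lead. The saddle point should be reached mainly by N6 approaching C8. The breaking of C2-C8 and C9-N6 would then come behind the saddle point in a second phase. The forecaster pictured two stages across one transition state. The saddle point would sit roughly midway.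

Now follow the path. Energies are given in electronic energy at B3LYP-D3(BJ)/def2-SVP in the gas phase, unless something else is named, and a barrier is counted from the minimum at the reactant end of the path. Bond orders are Wiberg bond orders in the IAO basis. Keep your eye on the three bonds N6-C8, C2-C8 and C9-N6: 1% into the stretch of the path in which the bonds change, the electronic energy at B3LYP-D3(BJ)/def2-SVP in the gas phase stands at 12.1 kcal/mol above the minimum at the reactant end of the path; N6-C8 is 2.23 Å long (bond order 0.12), C2-C8 is 1.54 Å long (0.97), C9-N6 is 1.48 Å long (0.95).

Where does the transition state lie? The transition state lies at 51% of the stretch of the path in which the bonds change. On the position of that saddle point, the blind forecast that the transition state would be central holds: judged by how far the bond changes have come, the transition state is central. How high is it? The calculation gives a barrier in electronic energy above the minimum at the reactant end of the path at B3LYP-D3(BJ)/def2-SVP in the gas phase that comes to 57.7 kcal/mol. Next to it stands a barrier in electronic energy above the minimum at the reactant end of the path at ωB97M-V/def2-TZVP//B3LYP-D3(BJ)/def2-SVP in the gas phase that comes to 62.8 kcal/mol. The blind forecast of 42.0 kcal/mol for the barrier in electronic energy above the minimum at the reactant end of the path at B3LYP-D3(BJ)/def2-SVP in the gas phase came out 15.7 kcal/mol too low.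

Do the bonds change together or one after the other? The blind forecast that N6-C8 would change before C2-C8 along the path holds: along the path N6-C8 changes before C2-C8. Place each bond on the path yourself: N6-C8 is half changed at 40% of the stretch of the path in which the bonds change, C9-N6 is half changed at 44% of that stretch, and C2-C8 is half changed at 66% of that stretch. The blind forecast that C9-N6 would break behind the saddle point does not hold: that bond is half changed before the saddle point is reached. Two pairs are worth noting: along the path N6-C8 and C9-N6 change together, and along the path C9-N6 changes before C2-C8. Now the shape of the whole path: the blind forecast that the path would run in two stages does not hold: the path runs in one stage.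

Return to N6, C8 and C9, and read the same three bonds again: 50% into the stretch of the path in which the bonds change, the electronic energy at B3LYP-D3(BJ)/def2-SVP in the gas phase stands at 57.6 kcal/mol above the minimum at the reactant end of the path; N6-C8 is 1.61 Å long (bond order 0.75), C2-C8 is 1.68 Å long (0.75), C9-N6 is 2.10 Å long (0.37). The point at 50% of that stretch is not the path's end: its energy stands 59.6 kcal/mol above the minimum at the product end of the path. For the whole step the calculation finds a reaction energy in electronic energy between the minima at the two ends of the path at B3LYP-D3(BJ)/def2-SVP in the gas phase that comes to -2.0 kcal/mol.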